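A: Two ring openings start from one skeleton, a four-membered ring. The E-alkene path is drawn `C[Si](C)(C)C[C@@H:3]1[C:5](=O)[CH:2]=[C:4]1Cl>>C[Si](C)(C)C/[CH:3]=[C:4](/Cl)[CH:2]=[C:5]=O`, and the Z-alkene path is drawn `C[Si](C)(C)C[C@H:3]1[C:5](=O)[CH:2]=[C:4]1Cl>>C[Si](C)(C)C/[CH:3]=[C:4](\Cl)[CH:2]=[C:5]=O`. The two reactants are drawn as mirror images, but either enantiomer can take either path.

B: Read me the ring before anything moves. What sits on which atom?

A: C5 carries the carbonyl oxygen. C4 carries the chlorine. C2 carries one hydrogen and is double-bonded to C4. C3 carries one hydrogen and the trimethylsilylmethyl group, and it closes the ring through its bonds to C4 and C5.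

B: And which bonds differ between the two paths?

A: None, as drawn. On both paths C5-C3 breaks, and that is the one bond lost. On bonds and charges, the bond orders are of Wiberg's kind, in the IAO basis and the charges are IAO charges, at B3LYP-D3(BJ)/def2-SVP. C4-C3 rises to a double bond, C5-C2 rises to a double bond, and C2-C4 drops to a single bond. Each product is an open chain: C3 double-bonded to C4, C4 joined to C2, C2 double-bonded to C5, and C5 double-bonded to oxygen. The chlorine stays on C4 and the trimethylsilylmethyl group stays on C3.

B: What differs, then, is the name of the alkene around C4-C3, E on one path and Z on the other. That leaves three questions. How far has C5-C3 stretched at each transition state? How high is each barrier? And what sets the two transition states apart?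

A: Take the E-alkene path to its saddle point. The optimised structure has C5-C3 measuring 2.13 Å at the E-alkene transition state, with 0.40 e on C5.

B: And the Z-alkene path?

A: Its saddle point has C5-C3 measuring 2.09 Å at the Z-alkene transition state, with 0.38 e on C5.

B: Those are geometries and charges. Now the energies. Read every energy as electronic energy at ωB97M-V/def2-TZVP on geometries from B3LYP-D3(BJ)/def2-SVP in the gas phase unless the sentence names something else, and every barrier as measured from the reactant at its lowest located minimum. How high does each path go?

A: For the two ring openings, from the E-alkene path to the Z-alkene path the barrier in electronic energy above the reactant at its lowest located minimum at ωB97M-V/def2-TZVP//B3LYP-D3(BJ)/def2-SVP in the gas phase goes down by 5.4 kcal/mol, from 30.7 kcal/mol to 25.3 kcal/mol.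

B: And the verdict on the pair?

A: The Z-alkene path is favoured over the E-alkene path, of the paths computed.

B: Where along the path do the two saddle points stand?

A: The transition state is central in both paths.

B: Put the two breaking bonds side by side.

A: In the calculation, C5-C3 at the E-alkene transition state, 2.13 Å, is longer than that bond at the Z-alkene transition state, 2.09 Å.

B: C5-C3 is the bond that breaks, and C3 is one of its two ends. What charge does C3 carry at each saddle point?

A: The charge on C3 at the E-alkene transition state, -0.20 e, and that at the Z-alkene transition state, -0.20 e, are about the same.

B: Now the products. What does each ring opening come to, from reactant to open chain?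

A: The reaction energy in electronic energy between the reactant and the product, each at its lowest located minimum at ωB97M-V/def2-TZVP//B3LYP-D3(BJ)/def2-SVP in the gas phase on the Z-alkene path, -2.6 kcal/mol, is lower than that on the E-alkene path, -0.8 kcal/mol.

B: One more pair of barriers, from the calculation that made the geometries?

A: The barrier in electronic energy above the reactant at its lowest located minimum at B3LYP-D3(BJ)/def2-SVP in the gas phase on the E-alkene path, 27.2 kcal/mol, is higher than that on the Z-alkene path, 21.4 kcal/mol.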